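`C[C:7](O)=[O:2].C/[CH:8]=[CH:5]/N`

The bonds at stake join C7, O2, C5 and C8 in `C[C:7](O)=[O:2].C/[CH:8]=[CH:5]/N>>C[C:7]1(O)[O:2][CH:8](C)[CH:5]1N`. A class here gathers steps in which the same bonds change; in this step a carbon-carbon bond forms, a carbon-oxygen bond forms, a carbon-carbon double bond becomes a single bond and a carbon-oxygen double bond becomes a single bond; its fellow members are steps that start from two molecules, from a public data set, recomputed here. Of a structure only the changing bonds, and which of them have an atom in common, decide on membership; 10 non-hydrogen atoms is the largest member's size. Acetic acid brings the carbonyl group: C7 carries a methyl group and a hydroxyl group and is doubly bonded to O2. The partner is a primary enamine with a trans double bond between C5 and C8, where C5 carries the amino group and a hydrogen, and C8 carries a methyl group and a hydrogen. The new bond C7-C5 forms between the carbonyl carbon of the acid and the alkene carbon with the amino group. The new bond O2-C8 forms between the carbonyl oxygen and the alkene carbon with the methyl group. C5-C8 drops to a single bond, and C7-O2 drops to a single bond. The product is an oxetane, a four-membered ring of C7, O2, C8 and C5, in which O2 is the ring oxygen. In that ring, C7 now bears the methyl and hydroxyl groups from the acid, C8 bears a methyl group and a hydrogen, and C5 bears the amino group and a hydrogen. Geometries from B3LYP-D3(BJ)/def2-SVP; on them electronic energies in the gas phase, barriers from the separated molecules. This step's barrier is 69.9 kcal/mol at B3LYP/def2-SVP and 63.4 kcal/mol at B3LYP-D3(BJ)/def2-SVP: it moves by -6.5 kcal/mol. Over 193 steps of the class, computed alike, that change has a median of -5.7 kcal/mol; its middle eight tenths run from -7.1 kcal/mol to -4.8 kcal/mol: this step lies inside that span. Take the barrier at B3LYP/def2-SVP of a next step computed alike and add the median of its class; the barrier at B3LYP-D3(BJ)/def2-SVP should lie within 1.4 kcal/mol of that: eight of ten or more of the counted steps lay inside. This step's own barriers, 69.9 kcal/mol at B3LYP/def2-SVP and 63.4 kcal/mol at B3LYP-D3(BJ)/def2-SVP, differ by 6.5 kcal/mol; adding the median gives 64.2 kcal/mol and leaves 0.8 kcal/mol: within the allowance. The 193 steps counted include this step.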